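`COC(=O)O[C:3]1=[C:1](OC)[CH2:2][O:4][C:8](=O)[CH2:7]1>>COC(=O)O[C:3]([C:1](OC)=[CH2:2])=[CH2:7].O=[C:8]=[O:4]`

`CO[C:1]1=[C:3](F)[CH2:7][C:8](=O)[O:4][CH2:2]1>>CO[C:1]([C:3](F)=[CH2:7])=[CH2:2].O=[C:8]=[O:4]`

One class holds both reactions shown: taken from left to right as drawn, either one is a retro-hetero-Diels-Alder loss of carbon dioxide from a 3,6-dihydro-2-pyranone to a diene.

The methoxycarbonyloxy member and the fluoro member share their frame: the left-hand side is one molecule, a six-membered ring with one oxygen in it, and the right-hand side is two molecules, an open-chain diene and carbon dioxide. The labels run alike in both. Round the ring, C3 is double-bonded to C1, C1 is joined to C2, C2 to O4, O4 to the carbonyl carbon C8, C8 to C7, and C7 back to C3. On the right, two ring bonds are gone: C7-C8 and C2-O4 break. C8 and O4 end up in carbon dioxide, where O4-C8 rises to a double bond. In the diene, C7-C3 rises to a double bond, C1-C2 rises to a double bond, and C3-C1 drops to a single bond, with methylene ends at C2 and C7.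

The one changed group is on C3: the methoxycarbonyloxy group, attached through an oxygen, in the methoxycarbonyloxy member; the fluoro group in the fluoro member. It is bonded to C3 on both sides, so it sits on an atom whose bonds change, next to C7, one end of the broken C7-C8 bond.

Neither the level nor the medium changes: each number is a reaction energy at B3LYP-D3(BJ)/def2-SVP in the gas phase; the structures of reactants and products were optimised once, at B3LYP-D3(BJ)/def2-SVP, and their harmonic frequencies come from that level too; which member has the lower, that is the more negative, reaction energy is said only for differences above 1.0 kcal/mol; a reaction energy is, for both members, the difference between the separate, relaxed molecules of the two sides, left-hand side subtracted from right-hand side; in the free energies the temperature is 298.15 K and each molecule is an ideal gas at 1 atm; one molecule ends as two in both reactions: translation and rotation are gained at the cost of vibration, a gain of entropy that the free energy counts and the electronic energy does not.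

In electronic energy the methoxycarbonyloxy member shows a reaction energy of -0.9 kcal/mol, the fluoro member one of -4.1 kcal/mol: a difference of 3.2 kcal/mol, and the fluoro member lies lower.

Taken in free energy, the reaction energy is -15.3 kcal/mol in the methoxycarbonyloxy member's case and -17.9 kcal/mol in the fluoro member's; the difference comes to 2.6 kcal/mol, and the lower value belongs to the fluoro member.

The difference, the fluoro member's reaction energy less the methoxycarbonyloxy member's, is itself a reaction energy: that of a formal exchange, the fluoro member's reaction run forwards and the methoxycarbonyloxy member's run backwards.

The methoxycarbonyloxy member's reaction energy shifts by -14.4 kcal/mol between electronic energy and free energy; the fluoro member's shifts by -13.8 kcal/mol; the difference was -3.2 kcal/mol and becomes -2.6 kcal/mol: a change of 0.6 kcal/mol.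

Within the class (300 counted pairs from 247 reactions), by size, reaction energies shift by 14.4 kcal/mol in the median and differences change by 0.5 kcal/mol; eight in ten differences change by no more than 1.2 kcal/mol; of 215 pairs with a lower member in electronic energy, that member is still the lower in free energy in 176, the other one in 1, and the call is too close in 38; that count includes this pair.

Looking ahead to the next pair of this class, estimate the difference in free energy by the one in electronic energy; eight times out of ten the two lie within 1.2 kcal/mol; the ranking is kept in 176 of 215 ranked pairs; for a single reaction energy the median shift is 14.4 kcal/mol, two times the difference's 0.5 kcal/mol or more; the counts compare one setting with the other and give no verdict on the harmonic treatment.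

For this pair the rule is off by 0.6 kcal/mol, a miss within the 1.2 kcal/mol that covers eight pairs in ten; in electronic energy as in free energy, the lower reaction energy belongs to the fluoro member.

How often such an estimate holds was counted on some computed cases of the class; for further cases it may hold less often.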